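`COC(=O)C[CH2:6][C:5](=O)[CH:2]=[N+:4]=[N-:3]`

C6-C2 has to form, C6-C5 has to break and C2-N4 has to break, all in the same step. The starting material is `COC(=O)CCC(=O)C=[N+]=[N-]`, with the reacting atoms labelled `COC(=O)C[CH2:6][C:5](=O)[CH:2]=[N+:4]=[N-:3]`. Read from the left, it is a methyl ester whose carbonyl carbon carries a chain of two methylene groups. The second methylene of that chain is C6, and it is bonded to C5, a ketone carbon with its oxygen. On the other side of C5 sits C2, a carbon with one hydrogen that carries the diazo group: C2 is bonded to N4, and N4 to the terminal N3. As drawn, N4 bears the formal positive charge and N3 the formal negative one.

The arm that travels is the whole ester-bearing chain, attached through C6. The ester group stands at the far end of that arm, with one further methylene between it and C6. One molecule goes in and two come out.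

The organic product is `COC(=O)CCC=C=O`, labelled `COC(=O)C[CH2:6][CH:2]=[C:5]=O`, a ketene. C5-C2 rises to a double bond, and C5 keeps its oxygen at the end of the chain. C2 now stands between C6 and C5, where in the starting material C5 stood between C6 and C2. C2 keeps its one hydrogen. The ester group comes through as drawn, still at the far end of the arm, and the chain now counts five carbons from the ester carbon to C5. The other product is `[N:4]#[N:3]`, the nitrogen molecule, made of N4 and N3 and drawn with a triple bond, where the diazo group showed them joined by a double bond.

As drawn, this reaction is a Wolff rearrangement; a card of that class is counted over 56 such reactions that we have computed ourselves, each with a path that joins its two ends; all of them start from a diazoketone in which a primary carbon shifts (Wolff). The level is ωB97M-V/def2-TZVP//B3LYP-D3(BJ)/def2-SVP in the gas phase, the energies are electronic, and a barrier counts from the minimum at the reactant end of the path. The card's barriers have a median of 34.0 kcal/mol; eight of ten lie between 33.0 kcal/mol and 36.1 kcal/mol. As an estimate for a member left out, the median of the others has a mean absolute error of 1.0 kcal/mol; for 88% of the members it lies within two kcal/mol. Left out in its turn, this reaction is given 34.0 kcal/mol. The barrier from the calculation itself is 33.4 kcal/mol. This barrier lies inside the span in which eight of ten of the card's barriers lie. The estimate missed by 0.6 kcal/mol, too high; that is about as large as the card's mean error of 1.0 kcal/mol. At the saddle point, C6-C2 measures 2.20 Å to 2.24 Å in eight of ten of the card's reactions, 2.22 Å by the card's estimate and 2.22 Å in the calculation; C6-C5 measures 1.59 Å to 1.64 Å in eight of ten of the card's reactions, 1.60 Å by the card's estimate and 1.60 Å in the calculation; C2-N4 measures 2.11 Å to 2.23 Å in eight of ten of the card's reactions, 2.19 Å by the card's estimate and 2.23 Å in the calculation. The saddle point is central, judged by how far the bond changes have come.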